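At the saddle point of `CC(C)(C)O/[CH:8]=[CH:5]\[CH2:4][O:2][CH:3]=[CH2:9]>>CC(C)(C)O[C@@H:8]([CH2:9][CH:3]=[O:2])[CH:5]=[CH2:4]`, the reacting atoms form a ring of six atoms, a boat, which runs C9, C3, O2, C4, C5, C8 and back to C9. Take the left side as drawn. It is an allyl vinyl ether, an open chain with no ring in it. The vinyl group consists of C3 and its terminal methylene C9, and C3 is attached to the ether oxygen O2. On the far side of O2 stands the methylene C4, attached to C5. C5 is joined by a carbon-carbon double bond to C8, and C8 carries the tert-butoxy group. No bond of the tert-butoxy group changes.

Now the right side. It is an open chain again, with an aldehyde and a terminal vinyl group. C8 still holds the tert-butoxy group, and it is now a stereocentre as drawn. It also holds C5, which belongs to the vinyl group ending in C4, and C9, a methylene leading to the aldehyde carbon C3.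

Comparing the two sides gives the bookkeeping. C9-C8 forms, a new carbon-carbon bond. O2-C4 breaks, so the oxygen leaves the allyl part. C3-O2 rises to a double bond, the aldehyde carbonyl. C4-C5 rises to a double bond as well. C9-C3 drops to a single bond, and C5-C8 drops to a single bond. So one bond forms, one breaks, and four only change order, all in the same step.

How high is the pass that this reorganisation has to cross? Each number in a solvent rests on single points at the gas-phase geometries, in electronic energy at B3LYP-D3(BJ)/def2-SVP, and is set against the gas phase; the barrier is counted from the minimum at the reactant end of the path; up to 0.5 kcal/mol counts as about the same. For this shift of bonds around the six atoms, the calculation gives a barrier of 32.1 kcal/mol in the gas phase. Acetonitrile lowers the barrier by 3.1 kcal/mol in the conductor-like model and lowers it by 2.9 kcal/mol in SMD. Toluene lowers the barrier by 1.6 kcal/mol in the conductor-like model and lowers it by 1.7 kcal/mol in SMD. In the conductor-like model the barrier comes out 1.5 kcal/mol lower in acetonitrile than in toluene. Charges are IAO charges. The labelled atoms are the five carbons C3, C4, C5, C8 and C9 and the oxygen O2, and at them C9-C8 forms, O2-C4 breaks, C3-O2 and C4-C5 rise to double bonds, and C9-C3 and C5-C8 drop to single bonds. At the transition state the labelled atoms bear 0.33 e more charge, signs aside, than at the reactant end of the path. Of every 100 steps computed alike whose labelled atoms bear over 0.10 e more charge, signs aside, at the transition state, acetonitrile in the conductor-like model lowers the barrier in 64, leaves it about the same in 21 and raises it in 15: this step is one of the 64 with the lower barrier; in SMD acetonitrile lowers this step's barrier.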